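The bonds to be made in `COC(=O)[C:1](C#N)=[N+:5]=[N-:6].COC[CH:7]=[S:4]>>COC[C@@H:7]1[N:6]=[N:5][C@:1](C#N)(C(=O)OC)[S:4]1` are C1-S4 and N6-C7, while C1-N5 and S4-C7 each drop to a single bond. As drawn, from left to right, this step is a 1,3-dipolar cycloaddition of a diazo compound to a thiocarbonyl group. The diazo partner is `COC(=O)[C:1](C#N)=[N+:5]=[N-:6]`. Its carbon C1 carries a cyano group and a methyl ester group and has a double bond to N5; it bears no hydrogen. N5 carries the formal positive charge of the diazo unit and the terminal atom N6 the formal negative charge. The thiocarbonyl partner is `COC[CH:7]=[S:4]`, in which C7 carries one hydrogen and a methoxymethyl group and has a double bond to S4. The three atoms C1, N5 and N6 make up one component, and the two atoms S4 and C7 make up the other, with sulfur going to the carbon end of the diazo unit and C7 going to its nitrogen end. The product `COC[C@@H:7]1[N:6]=[N:5][C@:1](C#N)(C(=O)OC)[S:4]1` has a new five-membered ring containing both sulfur and two nitrogens. In it, N5 and N6 carry no formal charge, C1 bears S4, N5, the cyano group and the ester group, and C7 bears S4, N6, a hydrogen and the methoxymethyl group. Harmonic frequencies, geometries and energies all come from B3LYP-D3(BJ)/def2-SVP; ideal gases, 1 atm each, 298.15 K; both barriers are heights above the separated molecules; throughout this class two molecules meet at the saddle point. To reach a free energy of activation the electronic barrier is corrected for zero-point energy, for thermal enthalpy and, through minus the temperature times its change, for entropy. This step has an electronic barrier of 6.6 kcal/mol; in free energy it stands at 20.5 kcal/mol: a correction of +13.9 kcal/mol. Two molecules become one unit at the saddle point, so free motion turns into vibration: the entropy term alone comes to +13.3 kcal/mol. 47 of this class's steps give a median correction of +14.4 kcal/mol; their middle four fifths span +13.3 kcal/mol to +15.0 kcal/mol; the step told here lies inside that range. For a further step of the class: its electronic barrier plus 14.4 kcal/mol, margin 1.1 kcal/mol: enough in at least four of five counted steps. Applied here the rule yields 21.0 kcal/mol, the calculation 20.5 kcal/mol; that leaves 0.5 kcal/mol, which is inside the margin.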